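`Fc1ccccc1[C:9]#[N+:7][S-:2].CS[C:5]#[CH:4]>>CS[c:5]1[c:9](-c2ccccc2F)[n:7][s:2][cH:4]1`

`Fc1ccccc1[C:9]#[N+:7][S-:2].FC(F)(F)[C:5]#[CH:4]>>Fc1ccccc1-[c:9]1[n:7][s:2][cH:4][c:5]1C(F)(F)F`

As drawn, from left to right, either reaction is a 1,3-dipolar cycloaddition of a nitrile sulfide to an alkyne.

Same in both: the nitrile sulfide partner. Its chain runs C9, N7, S2, drawn with C9-N7 as a triple bond, a formal plus charge on N7 and a formal minus charge on S2. C9 carries a phenyl ring with a fluorine on the ring carbon next to the point of attachment. The other partner is in each case a terminal alkyne, with C5-C4 as the triple bond and a hydrogen on C4.

Bonds, for both reactions: C9-C5 forms and S2-C4 forms, so two new bonds link the partners. No bond breaks as drawn. C9-N7 and C5-C4 are triple bonds in the reactants and ring bonds in the products.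

The one change is the group on C5. The methylthio member has a sulfur there carrying a methyl group; the trifluoromethyl member has a carbon carrying three fluorines. In both, the group sits directly on C5, an atom that gains a bond in the reaction.

Each product is an isothiazole. Its ring has five atoms: one sulfur, one nitrogen and three carbons. Going round: S2, N7, C9, C5, C4. C9 holds the fluorophenyl ring, C5 the varied group and C4 its hydrogen.

Gaps of 1.0 kcal/mol or less are left uncalled; a barrier means, for both members, the height above the separated molecules; both kinds of energy rest on the geometries computed at B3LYP-D3(BJ)/def2-SVP, and the harmonic frequencies are computed there too; the level and the medium stay the same throughout: B3LYP-D3(BJ)/def2-SVP, in the gas phase; to get the zero-point-corrected energy, the harmonic vibrations' zero-point energy is added to the electronic energy.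

In electronic energy the calculation gives 5.6 kcal/mol for the methylthio member and 2.8 kcal/mol for the trifluoromethyl member, a gap of 2.8 kcal/mol with the trifluoromethyl member as the lower.

The methylthio member comes to a barrier of 6.0 kcal/mol in the zero-point-corrected energy, the trifluoromethyl member to one of 3.2 kcal/mol; the gap is 2.8 kcal/mol, and the lower barrier is the trifluoromethyl member's.

The barriers move by +0.4 kcal/mol for the methylthio member and by +0.4 kcal/mol for the trifluoromethyl member between electronic energy and the zero-point-corrected energy; the gap, the trifluoromethyl member's barrier less the methylthio member's, stays at -2.8 kcal/mol: no move, to the tenth.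

With 312 pairs of 247 reactions of this class counted, the same change of the kind of energy moves a barrier by 0.4 kcal/mol in the median and a pair's gap by 0.1 kcal/mol, sizes without sign; eight of ten gaps move by 0.3 kcal/mol or less; where the gap is called in electronic energy, in 99 pairs, the order holds in the zero-point-corrected energy in 96, turns in none and is too close to call in 3; the count holds this pair too.

For a further pair of this class, the gap in electronic energy carries over to the zero-point-corrected energy as it is, within 0.3 kcal/mol in eight cases of ten; a barrier by itself moves by 0.4 kcal/mol in the median, at least twice as far as a gap (0.1 kcal/mol); these numbers leave aside how near the harmonic treatment comes to the truth.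

This pair's gap moves by 0.0 kcal/mol, within the 0.3 kcal/mol that eight of ten keep; the trifluoromethyl member has the lower barrier in electronic energy and in the zero-point-corrected energy alike: the order holds.

How often such an estimate holds was counted on some computed cases of the class; for further cases it may hold less often.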